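What does the saddle point of this step look like, and what does it cost to pass it? The step as drawn is `CC(=O)c1cc[nH:8][c:6](=[O:5])n1.[OH2:2]>>CC(=O)c1cc[n:8][c:6]([OH:5])n1.[OH2:2]`. The step drawn here, read from left to right, is a tautomerisation by a 1,3-proton shift over one relay molecule. Partner A is `CC(=O)c1cc[nH:8][c:6](=[O:5])n1`, which bears O5, C6, N8 and H8, and partner B is `[OH2:2]`, which bears O2 and H2.

Partner A is a six-membered ring. C6 stands between N8 and the second ring nitrogen and carries O5, N8 carries H8, and an acetyl group stands on the ring carbon next to that second ring nitrogen. Two bonds must break, H8-N8 and O2-H2, and two must form, H8-O2 and O5-H2. C6-O5 drops to a single bond. O2 therefore ends up holding the former H8 in place of H2. Does O2 take up H8 while it still holds H2? Does H2 reach O5 in a separate stage?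

How long are these bonds at the saddle point? The optimised structure has a single imaginary frequency of 1179i cm-1, with 1.14 Å for H8-O2 and 1.35 Å for O5-H2 and 1.40 Å for H8-N8 and 1.12 Å for O2-H2 at the transition state. For scale, the two bonds that must break begin from H8-N8 at 1.03 Å at the reactant end of the path and O2-H2 at 0.98 Å. The two new bonds end at H8-O2 at 0.98 Å at the product end of the path and O5-H2 at 1.00 Å.

Lengths are one measure; what do bond orders add? By bond order is meant the Wiberg bond order in the IAO basis, by charge the IAO charge, at B3LYP-D3(BJ)/ma-def2-SVP (with p functions on hydrogen). Around H8, H8-O2 stands at 61% of its change in bond order at the transition state, and H8-N8 stands at 60% of its change in bond order. Along the path H8-O2 and H8-N8 change together. Around H2, O5-H2 stands at 39% of its change in bond order at the transition state, and O2-H2 stands at 38% of its change in bond order. Along the path O5-H2 and O2-H2 change together, and along the path the bonds change in one stage. And the carbon-oxygen bond? The calculation has a bond order of 1.33 for C6-O5 at the transition state.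

Where does that place the saddle point between the two ends? On average the four forming and breaking bonds stand at 50% of their change in bond order, and this is a central transition state.

Which partner gives electrons? Partner B has given up 0.12 e of charge at the transition state, and partner A has taken up 0.12 e of charge at the transition state.

Now the energies. Unless something else is named, an energy here is a free energy (harmonic, 1 atm) at ωB97M-V/def2-TZVP on geometries from B3LYP-D3(BJ)/ma-def2-SVP (with p functions on hydrogen) in a conductor-like polarizable continuum model of water, and a barrier is counted from the separated molecules; the geometries were optimised in that medium too. What does it cost to bend each partner into its shape at the saddle point? In the calculation, the electronic distortion energy of partner B at B3LYP-D3(BJ)/ma-def2-SVP (with p functions on hydrogen) in a conductor-like polarizable continuum model of water, 10.8 kcal/mol, is smaller than that of partner A, 41.3 kcal/mol. Against that cost stands an electronic interaction energy of -42.7 kcal/mol between the two distorted partners at the transition state at B3LYP-D3(BJ)/ma-def2-SVP (with p functions on hydrogen) in a conductor-like polarizable continuum model of water.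

How high is the pass itself? The calculation arrives at a barrier above the separated molecules, in free energy (harmonic, 1 atm) at ωB97M-V/def2-TZVP//B3LYP-D3(BJ)/ma-def2-SVP (with p functions on hydrogen) in a conductor-like polarizable continuum model of water that comes to 19.0 kcal/mol. Where does the step end? It closes with a reaction energy between the separate, relaxed molecules of the two sides, in free energy (harmonic, 1 atm) at ωB97M-V/def2-TZVP//B3LYP-D3(BJ)/ma-def2-SVP (with p functions on hydrogen) in a conductor-like polarizable continuum model of water that comes to 3.6 kcal/mol.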